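On the left of `COC(=O)[c:9]1c(=O)o[cH:6][cH:8][cH:2]1.Br[CH:7]=[CH2:4]>>COC(=O)[C@@:9]12C(=O)O[C@@H:6]([CH:8]=[CH:2]1)[CH2:4][C@H:7]2Br`, C9 of the pyrone ring carries the methyl ester group and stands next to the lactone carbonyl carbon, while C6 carries a hydrogen and stands next to the ring oxygen. The step drawn here, read from left to right, is a Diels-Alder reaction of a 2-pyrone with an alkene. C9, C2, C8 and C6 form the four-carbon stretch of the six-membered ring, with C9 and C6 as its ends. In the alkene, bromoethene, C7 carries the bromine and a hydrogen, and C4 is a methylene end. Two bonds form: C9-C7 joins the ester-bearing carbon to the bromine-bearing carbon, and C6-C4 joins the carbon next to the ring oxygen to the methylene end. C9-C2, C8-C6 and C7-C4 each drop to a single bond, and C2-C8 rises to a double bond. The product is a bridged bicycle with a new six-membered carbocycle through C9, C2, C8, C6, C4 and C7. In it, C9 is a quaternary carbon, C6 bears the ring oxygen and a hydrogen, C7 bears the bromine and a hydrogen, and C4 is a methylene group. Barriers from the separated molecules, in electronic energy, in the gas phase, on geometries optimised at B3LYP-D3(BJ)/def2-SVP. This step's barrier reads 14.3 kcal/mol at B3LYP-D3(BJ)/def2-SVP and 18.6 kcal/mol at ωB97M-V/def2-TZVP, a move by +4.3 kcal/mol. The class's own record, 180 steps computed alike: a median move of +4.7 kcal/mol, eight of ten from +3.9 kcal/mol to +6.2 kcal/mol: this step lies inside that span. Take the barrier at B3LYP-D3(BJ)/def2-SVP of a next step computed alike and add the median of its class; the barrier at ωB97M-V/def2-TZVP should lie within 1.5 kcal/mol of that: in the class itself that held for eight of ten or more of the steps. Taken as it is, this step's barrier at B3LYP-D3(BJ)/def2-SVP misses the one at ωB97M-V/def2-TZVP by 4.3 kcal/mol; once the median is added the distance is 0.4 kcal/mol (the sum: 19.0 kcal/mol): within the allowance. This step is not among the 180 steps counted.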